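`C/[N+:1]([CH2-:6])=[CH:2]/c1ccc(F)cc1.CS[C:7]#[CH:4]>>CS[C:7]1=[CH:4][C@@H:2](c2ccc(F)cc2)[N:1](C)[CH2:6]1`

`C/[N+:1]([CH2-:6])=[CH:2]/c1ccc(F)cc1.Br[C:7]#[CH:4]>>C[N:1]1[CH2:6][C:7](Br)=[CH:4][C@@H:2]1c1ccc(F)cc1`

The two reactions shown share their class: either one, taken from left to right as drawn, is a 1,3-dipolar cycloaddition of an azomethine ylide to an alkyne.

The single change between the two structures is the group on C7: the methylthio member carries a methylthio group there, bonded through its sulfur atom, and the bromo member carries a bromine atom. On the left-hand side of each reaction stand two molecules. One is the azomethine ylide, the same in both members: N1 bears a positive formal charge and a methyl group, C6 is a methylene carbon with a negative formal charge, and C2, doubly bonded to N1, bears the fluorophenyl group. The other is a terminal alkyne, with a hydrogen atom on C4 and the varied group on C7. On the right-hand side stands one molecule, with a five-membered ring of N1, C2, C4, C7 and C6, and the formal charges are gone. The right-hand side has two bonds that the left-hand side has not: C2-C4 and C6-C7. No drawn bond is gone. C2-N1 drops to a single bond, and C4-C7, triple on the left, is double on the right. The varied group stands directly on an atom whose bonds change. On the left, that atom is the substituted end of the triple bond; on the right, it is a ring carbon bonded to C6 and doubly bonded to C4.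

For both members the reaction energy is taken between the separate, relaxed molecules of the two sides, right-hand side less left-hand side; the structures of reactants and products were optimised once, in the gas phase, and both media use them; which member has the lower, that is the more negative, reaction energy is said only for differences above 1.0 kcal/mol; the reaction energies compared are electronic ones, from the single level B3LYP-D3(BJ)/def2-SVP.

In the gas phase the methylthio member shows a reaction energy of -84.5 kcal/mol, the bromo member one of -88.6 kcal/mol: a difference of 4.1 kcal/mol, and the bromo member lies lower.

The methylthio member's reaction energy in a conductor-like polarizable continuum model of toluene amounts to -82.1 kcal/mol, the bromo member's to -86.5 kcal/mol: a difference of 4.4 kcal/mol, and the bromo member lies lower.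

Subtracting the methylthio member's reaction energy from the bromo member's gives the energy of a formal exchange: the bromo member's reaction forwards, the methylthio member's backwards.

As the medium changes, the methylthio member's reaction energy shifts by +2.4 kcal/mol, the bromo member's by +2.1 kcal/mol; the difference between the two changes by 0.3 kcal/mol, from -4.1 kcal/mol to -4.4 kcal/mol.

Within the class (545 counted pairs from 374 reactions), one reaction energy shifts by 2.3 kcal/mol and a pair's difference by 0.4 kcal/mol (median sizes); in eight pairs out of ten the difference changes by 0.8 kcal/mol at most; ranking is possible in the gas phase for 468 pairs: in the conductor-like model of toluene the ranking comes out the same in 462, opposite in none, too close to call in 6; this pair is part of that count.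

In the case of one more pair from this class, the difference in the conductor-like model of toluene can be put equal to the one in the gas phase, a rule that is off by 0.8 kcal/mol or less eight times out of ten; of the 468 ranked pairs the ranking survives in 462; single reaction energies are shifted at least twice as much, 2.3 kcal/mol against 0.4 kcal/mol in the median; the counts compare one setting with the other and give no verdict on the continuum model.

Held against that rule, this pair's difference changes by 0.3 kcal/mol, within the rule's 0.8 kcal/mol; the bromo member stays the lower member, in the gas phase and in the conductor-like model of toluene.

How often such an estimate holds was counted on some computed cases of the class; for further cases it may hold less often.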